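Two bonds have to change in `Cc1ccc(/[C:4](=[N:6]\C)[O:9][C:2](C)=O)cc1>>Cc1ccc([C:4]([N:6](C)[C:2](C)=O)=[O:9])cc1`: N6-C2 forms and O9-C2 breaks. As drawn, from left to right, this step is a Mumm rearrangement.

In the structure on the left, C4 carries a benzene ring with a methyl group para to it, a double bond to N6 and a single bond to O9, and O9 links C4 to C2. On the right, N6 links C4 to C2, and its three single bonds reach C4, C2 and a methyl group. That methyl group stands on N6 on both sides of the arrow. C2 likewise keeps its own methyl group and its carbonyl oxygen on both sides. The bonds at C4 change as well: C4-O9 rises to a double bond, and C4-N6 drops to a single bond. N6 and O9 are both bonded to C4 in each drawn structure, so C2 travels between two atoms on the same carbon. Neither structure carries a formal charge.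

The saddle point of this step and the minima on both sides were optimised at B3LYP-D3(BJ)/def2-SVP in the gas phase; the other two levels, M06-2X/6-31G(d) and ωB97M-V/def2-TZVP, are single points on those geometries. How high is the barrier to the transfer of C2 from O9 to N6 at each of the three levels? How large is the reaction energy at each? And by how much does each single-point level differ from the level of the geometry?

Unless something else is named, an energy here is an electronic energy at B3LYP-D3(BJ)/def2-SVP in the gas phase, and a barrier is counted from the minimum at the reactant end of the path. The transfer of C2 costs a 15.8 kcal/mol barrier in electronic energy above the minimum at the reactant end of the path at B3LYP-D3(BJ)/def2-SVP in the gas phase. The first single point on these structures yields a 20.0 kcal/mol barrier in electronic energy above the minimum at the reactant end of the path at M06-2X/6-31G(d)//B3LYP-D3(BJ)/def2-SVP in the gas phase. The second single point yields a 17.2 kcal/mol barrier in electronic energy above the minimum at the reactant end of the path at ωB97M-V/def2-TZVP//B3LYP-D3(BJ)/def2-SVP in the gas phase.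

Now the end points of the step. The optimised minima have a -20.6 kcal/mol reaction energy in electronic energy between the minima at the two ends of the path at B3LYP-D3(BJ)/def2-SVP in the gas phase. The first single point on them supplies a -19.0 kcal/mol reaction energy in electronic energy between the minima at the two ends of the path at M06-2X/6-31G(d)//B3LYP-D3(BJ)/def2-SVP in the gas phase. The second supplies a -19.0 kcal/mol reaction energy in electronic energy between the minima at the two ends of the path at ωB97M-V/def2-TZVP//B3LYP-D3(BJ)/def2-SVP in the gas phase.

The remaining question concerns the barrier, set against the level of the geometry. Going from B3LYP-D3(BJ)/def2-SVP to M06-2X/6-31G(d)//B3LYP-D3(BJ)/def2-SVP, in electronic energy in the gas phase, raises the barrier, counted from the minimum at the reactant end of the path, by 4.2 kcal/mol. Next, going from B3LYP-D3(BJ)/def2-SVP to ωB97M-V/def2-TZVP//B3LYP-D3(BJ)/def2-SVP, in electronic energy in the gas phase, raises the barrier, counted from the minimum at the reactant end of the path, by 1.4 kcal/mol.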